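What happens to the atoms of this ring when it gives off carbon monoxide, and what barrier does the calculation find for the step?

Start with the drawing: `C[N:9]1[C:4](=[O:3])[C:7](=O)[CH:1]=[C:5]1c1ccccc1F>>C/[N:9]=[C:5](\c1ccccc1F)[CH:1]=[C:7]=O.[C-:4]#[O+:3]`. As drawn, from left to right, this step is a loss of carbon monoxide from a pyrrole-2,3-dione to an imidoylketene.

Look at the neighbours of the reacting atoms. N9 carries a methyl group and is bonded to C4 and C5. C4 is a carbonyl carbon, double-bonded to O3, and it stands between N9 and C7. C7 is another carbonyl carbon, bonded to its own oxygen and to C1. C1 carries one hydrogen and is double-bonded to C5. C5 bears a fluorophenyl group, with the fluorine on the ring carbon next to the point of attachment. N9, C4, C7, C1 and C5 make up a five-membered ring, with the two carbonyl groups side by side.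

Two bonds break, N9-C4 and C4-C7, and C4 is the atom they share. C4 and O3 leave as carbon monoxide, with C4-O3 drawn as a triple bond, a formal minus charge on C4 and a formal plus charge on O3. The ring opens to a chain. N9-C5 rises to a double bond, the imine of the product. C1-C5 drops to a single bond. C7-C1 rises to a double bond. C7 is then the ketene carbon, with its oxygen on one side and C1 on the other.

Nothing was optimised in a solvent model: the gas-phase geometries are kept, and the energy in such a model is computed on them as they are; one level serves throughout, B3LYP-D3(BJ)/def2-SVP, and the energies are electronic; every barrier is taken from the reactant at its lowest located minimum. This step has a barrier of 49.9 kcal/mol in a conductor-like polarizable continuum model of acetonitrile and one of 51.4 kcal/mol in the SMD (solvation model based on density) continuum model of acetonitrile: a change of +1.5 kcal/mol. Among the steps counted for the class, 245 in all, this change of model moves the barrier by +1.6 kcal/mol in the median; +1.3 kcal/mol to +1.9 kcal/mol covers eight of ten steps; this step belongs to those counted and lies within that span. With a further step of the class in view, the barrier in the SMD model of acetonitrile is estimated as the one in the conductor-like model of acetonitrile plus 1.6 kcal/mol, in most cases within 0.3 kcal/mol (so far does the span reach from its median); the margin takes up the spread of the shift: how near a continuum model comes to a real solvent is another matter. With this step's own numbers the rule reads 49.9 kcal/mol plus 1.6 kcal/mol, or 51.5 kcal/mol, and the calculation in the SMD model of acetonitrile has 51.4 kcal/mol, a distance of 0.1 kcal/mol, inside the margin; had nothing been added, 1.5 kcal/mol would lie between the two.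

How often such an estimate holds was counted on some computed cases of the class; for further cases it may hold less often.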